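The ring of atoms in which the bonds change holds five atoms at the transition state of `CC[N+:3](=[CH2:7])[O-:6].C[C:1]([N+](=O)[O-])=[CH2:4]>>CC[N:3]1[CH2:7][CH2:4][C@@:1](C)([N+](=O)[O-])[O:6]1`. Going round it, you meet N3, C7, C4, C1 and O6, and this transition state is exo.

On the left stands the nitrone `[CH2:7]=[N+:3]([O-:6])CC`. N3 carries an ethyl group, a double bond to the methylene carbon C7 and a single bond to O6. As drawn, N3 bears a formal plus and O6 a formal minus. Its partner is the nitroalkene `[CH2:4]=[C:1](C)[N+](=O)[O-]`, where C1 carries a methyl group and a nitro group and has a double bond to the methylene carbon C4.

Anyone who has drawn a dipolar cycloaddition can read the right side straight off. The two ends of the nitrone, C7 and O6, each take one end of the alkene. C7-C4 forms and joins the two methylene carbons. O6-C1 forms and puts the oxygen on the carbon that carries the methyl and nitro groups. C7-N3 drops to a single bond, and C4-C1 drops to a single bond. N3 and O6 stay joined in the product, the isoxazolidine `CCN1CC[C@@](C)([N+](=O)[O-])O1`, and the formal charges on those two atoms are gone from the drawing.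

Nothing leaves: every atom of both partners ends up in the product, and no hydrogen moves. The ethyl group stays on N3, and the nitro group stays on C1 with none of its own bonds taking part. C1 now has four different neighbours: the methyl group, the nitro group, O6 and C4. Neither partner has a stereocentre, and the product is drawn as one of its two mirror-image forms.

No structure was relaxed in a solvent: each number there rests on single points at the gas-phase geometries and is set against the gas phase; energies are electronic, at B3LYP-D3(BJ)/def2-SVP, the barrier counted from the complex of the two partners; 0.5 kcal/mol or less counts as about the same. In the calculation, this step has a barrier of 9.7 kcal/mol in the gas phase. Acetonitrile lowers the barrier by 0.8 kcal/mol in the conductor-like model and lowers it by 1.3 kcal/mol in SMD. Toluene lowers the barrier by 0.3 kcal/mol in the conductor-like model and lowers it by 0.5 kcal/mol in SMD: both count as about the same as in the gas phase. Between the two solvents in the conductor-like model the barrier differs by 0.5 kcal/mol, which counts as about the same. The charges are IAO charges. The labelled atoms are N3, C7 and O6 of the nitrone and C1 and C4 of the nitroalkene; at them C7-C4 forms, O6-C1 forms, C7-N3 drops to a single bond and C4-C1 drops to a single bond. The labelled atoms bear 0.25 e less charge, whatever its sign, at the transition state than at the reactant end of the path. Take 100 steps computed alike whose labelled atoms bear over 0.10 e less charge, signs aside, at the transition state: acetonitrile in the conductor-like model lowers the barrier in 31 of them, leaves it about the same in 36 and raises it in 33; this step is among the 31 with the lower barrier; in SMD acetonitrile lowers this step's barrier.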